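Here is the reaction; read from it the bonds to be made and broken: `FC(F)(F)c1cccc[n:6]1.C[C:3](=[O:2])[O:8][OH:1]>>FC(F)(F)c1cccc[n+:6]1[O-:1].C[C:3]([OH:2])=[O:8]`. The step drawn here, read from left to right, is an oxidation of a pyridine at nitrogen to its N-oxide by a peracid. You have two bonds to make, N6-O1 and H1-O2, and two to break, O1-H1 and O1-O8. What are you looking at on the left? One molecule is a pyridine, a ring of six atoms with N6 as its one nitrogen. N6 is bonded to two ring carbons: one of them bears the trifluoromethyl group, the other a hydrogen. On this side N6 carries no formal charge and has no bond to oxygen. The other molecule is the peracid, and you can read it along its chain: a methyl group on C3, C3 doubly bonded to O2 and singly bonded to O8, O8 bonded to O1, and O1 capped by H1. Where does the oxygen for the nitrogen come from? O1, the end atom of that chain, passes from O8 to N6. And where does the hydrogen go? H1 passes from O1 to O2, an atom of the same peracid. Now look at the right. In the oxidised pyridine, N6 carries a formal positive charge, and O1, bonded to N6 alone, carries a formal negative charge. The second product is acetic acid, with the former H1 on O2. In this molecule C3-O2 drops to a single bond and O8-C3 rises to a double bond. Both levels are run on one set of geometries, from B3LYP-D3(BJ)/def2-SVP; the comparison is of electronic energies in the gas phase; each reaction energy is taken between the separate, relaxed molecules of the two sides. The reaction energy of this step is -22.5 kcal/mol at B3LYP-D3(BJ)/def2-SVP, -20.4 kcal/mol at B3LYP-D3(BJ)/def2-TZVP, a shift of +2.1 kcal/mol. Over 58 counted steps of this class, the shift has a median of +0.9 kcal/mol, eight of ten from +0.8 kcal/mol to +1.5 kcal/mol; this step is among those counted and lies over that span. With a further step of this class in hand, add 0.9 kcal/mol to its reaction energy at B3LYP-D3(BJ)/def2-SVP to estimate the one at B3LYP-D3(BJ)/def2-TZVP, give or take 0.6 kcal/mol, as far as that span reaches from the median; that margin is on the change of level alone. Worked on this step, -22.5 kcal/mol plus 0.9 kcal/mol makes -21.6 kcal/mol; the value computed at B3LYP-D3(BJ)/def2-TZVP is -20.4 kcal/mol; 1.2 kcal/mol apart, outside the margin.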